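Three bonds change as you read across `CO[Si:3]OC.CC(C)[SiH3:2]>>CO[SiH:3](OC)[SiH2:2]C(C)C`: Si3-Si2 forms, Si3-H2 forms, and Si2-H2 breaks. Look at the two partners: Si3 carries two methoxy groups and nothing else, while Si2 carries an isopropyl group and three hydrogens, H2 among them. As drawn, from left to right, this step is an insertion of a silylene into the Si-H bond of a hydrosilane.

Now, what do you call the barrier of this step? One saddle point can be quoted as several numbers, all correct, so which one do you mean, and how far apart do they stand?

We need a reference before any energy, and here it is: the setting, unless another is named: electronic energy, ωB97M-V/def2-TZVP//B3LYP-D3(BJ)/def2-SVP, the gas phase, with a barrier measured from the separated molecules. There the calculation finds a barrier that comes to 24.0 kcal/mol in electronic energy above the separated molecules at ωB97M-V/def2-TZVP//B3LYP-D3(BJ)/def2-SVP in the gas phase.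

Let us walk on from the bare electronic energy. Include the zero-point energy and you have a barrier that comes to 23.8 kcal/mol in electronic energy with zero-point energy above the separated molecules at ωB97M-V/def2-TZVP//B3LYP-D3(BJ)/def2-SVP in the gas phase. And the shift? At B3LYP-D3(BJ)/def2-SVP in the gas phase, electronic energy with zero-point energy in place of electronic energy moves the barrier, counted from the separated molecules, by 0.2 kcal/mol: the two values count as about the same.

Next comes enthalpy. The enthalpy of activation is the enthalpy of the saddle point minus that of the starting molecules, the heat needed at constant pressure to reach the top of the climb. For this step you get a barrier that comes to 23.6 kcal/mol in enthalpy above the separated molecules at ωB97M-V/def2-TZVP//B3LYP-D3(BJ)/def2-SVP in the gas phase. What is the shift this time? At B3LYP-D3(BJ)/def2-SVP in the gas phase, enthalpy in place of electronic energy moves the barrier, counted from the separated molecules, by 0.4 kcal/mol: the two values count as about the same.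

Take free energy with harmonic modes and you reach a barrier that comes to 35.1 kcal/mol in free energy (harmonic, 1 atm) above the separated molecules at ωB97M-V/def2-TZVP//B3LYP-D3(BJ)/def2-SVP in the gas phase. As for the shift, at B3LYP-D3(BJ)/def2-SVP in the gas phase, free energy (harmonic, 1 atm) in place of electronic energy raises the barrier, counted from the separated molecules, by 11.1 kcal/mol.

What about the low modes? Treat them after Grimme and you have a barrier that comes to 36.6 kcal/mol in free energy (low modes after Grimme, 1 atm) above the separated molecules at ωB97M-V/def2-TZVP//B3LYP-D3(BJ)/def2-SVP in the gas phase. Here the shift is plain: at B3LYP-D3(BJ)/def2-SVP in the gas phase, free energy (low modes after Grimme, 1 atm) in place of electronic energy raises the barrier, counted from the separated molecules, by 12.6 kcal/mol.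

And the standard state? Switch the harmonic free energy and you find a barrier that comes to 33.2 kcal/mol in free energy (harmonic, 1 M) above the separated molecules at ωB97M-V/def2-TZVP//B3LYP-D3(BJ)/def2-SVP in the gas phase. Again the shift: at B3LYP-D3(BJ)/def2-SVP in the gas phase, free energy (harmonic, 1 M) in place of electronic energy raises the barrier, counted from the separated molecules, by 9.2 kcal/mol. Do the same with the Grimme treatment and you arrive at a barrier that comes to 34.7 kcal/mol in free energy (low modes after Grimme, 1 M) above the separated molecules at ωB97M-V/def2-TZVP//B3LYP-D3(BJ)/def2-SVP in the gas phase. Its shift completes the walk: at B3LYP-D3(BJ)/def2-SVP in the gas phase, free energy (low modes after Grimme, 1 M) in place of electronic energy raises the barrier, counted from the separated molecules, by 10.7 kcal/mol.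

Now keep the structures and vary the level of theory. On the geometries optimised at B3LYP-D3(BJ)/def2-SVP, the saddle point's and those of the minima on both sides, the barrier in electronic energy above the separated molecules in the gas phase comes to 24.7 kcal/mol at B3LYP-D3(BJ)/def2-SVP, 23.5 kcal/mol at B3LYP-D3(BJ)/def2-TZVP, 23.3 kcal/mol at M06-2X/def2-TZVP, 25.3 kcal/mol at ωB97X-D/6-311+G(d,p) and 24.0 kcal/mol at ωB97M-V/def2-TZVP. Each of these can also be set against the geometry's own level. Keep the functional and change the basis set: from B3LYP-D3(BJ)/def2-SVP to B3LYP-D3(BJ)/def2-TZVP//B3LYP-D3(BJ)/def2-SVP the barrier, counted from the separated molecules, falls by 1.2 kcal/mol; both barriers are in electronic energy in the gas phase. Change the functional as well: from B3LYP-D3(BJ)/def2-SVP to M06-2X/def2-TZVP//B3LYP-D3(BJ)/def2-SVP the barrier, counted from the separated molecules, falls by 1.4 kcal/mol; both barriers are in electronic energy in the gas phase. One comparison remains: from B3LYP-D3(BJ)/def2-SVP to ωB97X-D/6-311+G(d,p)//B3LYP-D3(BJ)/def2-SVP the barrier, counted from the separated molecules, moves by 0.6 kcal/mol: the two values count as about the same; both barriers are in electronic energy in the gas phase.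

Where does the step lead? The step has a reaction energy that comes to -21.8 kcal/mol in electronic energy between the minima at the two ends of the path at ωB97M-V/def2-TZVP//B3LYP-D3(BJ)/def2-SVP in the gas phase. The path has a reaction energy that comes to -22.4 kcal/mol in electronic energy between the minima at the two ends of the path at B3LYP-D3(BJ)/def2-SVP in the gas phase.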